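A first thought comes on seeing the two structures of this step: `C[C:8](=O)[C:1](N)(N)/[CH:2]=[CH:5]\C>>C[C:8](=O)[CH:5](C)[CH:2]=[C:1](N)N`. The forecaster thought of it as a shift of an acetyl group across an allyl frame. Read from the drawing, C1 carries two amino groups, the acetyl carbon C8 and the alkene carbon C2, while C5 carries a methyl group and a hydrogen at the other end of the double bond. In the product C5 carries the acetyl group and the methyl group, and C1 keeps both amino groups and stands in a double bond to C2. Both sides hold the same atoms, and only the places of the acetyl group and of the double bond differ. C1-C8 breaks and C8-C5 forms in the same step, while C1-C2 rises to a double bond and C2-C5 drops to a single bond.

The forecaster reasoned that the two amino groups would push the step strongly toward the product. It argued that their nitrogen lone pairs would conjugate with the new double bond, and that the saturated carbon next to the ketone would be an unfavorable place for them. The forecaster expected the acetyl carbon to act as the electrophilic end, and it expected the allyl fragment to become rich in electrons. The transition state should then have pronounced polar character, which should lower the barrier below what a bare alkyl shift would need. The forecaster reasoned as well that a four-centre arrangement would stay geometrically demanding, and that the carbonyl group could not remove that cost. The forecaster judged that the barrier would come from the balance of these two effects. The forecaster pictured the bridging geometry holding C8 between C1 and C5, and it expected both partial bonds to be long. It expected C1-C8 to be the shorter of the two. The forecaster concluded that the transition state would be central.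

Turning to the calculation, energies are given in electronic energy at ωB97M-V/def2-TZVP//B3LYP-D3(BJ)/def2-SVP in the gas phase, unless something else is named, and a barrier is counted from the minimum at the reactant end of the path. How high does the step stand? Keeping the structures of the saddle point and of the minima on both sides as B3LYP-D3(BJ)/def2-SVP gave them, the barrier in electronic energy above the minimum at the reactant end of the path in the gas phase is 51.6 kcal/mol at B3LYP-D3(BJ)/def2-SVP, 57.8 kcal/mol at M06-2X/def2-TZVP and 60.2 kcal/mol at ωB97M-V/def2-TZVP. The blind forecast of 32.0 kcal/mol for the barrier in electronic energy above the minimum at the reactant end of the path at ωB97M-V/def2-TZVP//B3LYP-D3(BJ)/def2-SVP in the gas phase lies 28.2 kcal/mol under the calculated value. The step as a whole comes with a -11.3 kcal/mol reaction energy in electronic energy between the minima at the two ends of the path at ωB97M-V/def2-TZVP//B3LYP-D3(BJ)/def2-SVP in the gas phase.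

Next comes the geometry of the bond that is lost. The path opens with C1-C8 at 1.56 Å at the reactant end of the path and reaches C1-C8 at 2.11 Å at the transition state. The forecast of 2.15 Å for C1-C8 is 0.04 Å longer than the calculated value and counts as a hit. The new bond is the next question. It ends as C8-C5 at 1.53 Å at the product end of the path, and the saddle point has C8-C5 at 2.44 Å at the transition state. As for this distance, the forecast of 2.28 Å for C8-C5 is 0.16 Å shorter than the calculated value.

Bond orders are the next measure. Charges are IAO charges and bond orders are Wiberg bond orders in the IAO basis, at B3LYP-D3(BJ)/def2-SVP. The saddle point carries a C1-C8 bond order of 0.29 at the transition state and a C8-C5 bond order of 0.24. Within the allyl frame stand a C1-C2 bond order of 1.06 and a C2-C5 bond order of 1.25. Charges on three carbons come next, each read at both places on the path. The acetyl carbon enters as C8 with a charge of 0.38 e at the reactant end of the path and goes on to C8 with a charge of 0.29 e at the transition state. The carbon it leaves pairs C1 with a charge of 0.18 e at the reactant end of the path with C1 with a charge of 0.22 e at the transition state. The carbon it joins pairs C5 with a charge of -0.12 e at the reactant end of the path with C5 with a charge of -0.25 e at the transition state.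

How far has each bond travelled by the saddle point? C1-C8 has covered 69% of the way to its product bond order, and C8-C5 has covered 24% of the way to its product bond order. C1-C8 is further along than C8-C5 at the transition state, and along the path C1-C8 changes before C8-C5. The two forming and breaking bonds have made 46% of their change in bond order on average at the transition state. The path has a single stage. That leaves the position of the saddle point on the path. The blind forecast that the transition state would be central holds: this is a central transition state.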